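How high is the barrier for the step `C[Se@:2]([CH2:8][C:4](C1CC1)=[CH2:5])=[O:6]>>C[Se:2][O:6][CH2:5][C:4](C1CC1)=[CH2:8]`, and what does its transition state look like?

Good question, and we can take it slowly. The forecaster could see the structures, the bonds that change, the level, the medium and what was asked. It could not see any number of the calculation. You and I can begin from the same place, so let us read the drawing atom by atom.

On the left, selenium Se2 carries a methyl group, the oxygen O6 and the methylene carbon C8. C8 is joined to C4, which bears a cyclopropyl group and is double-bonded to the terminal carbon C5. On the right, O6 sits between selenium and C5, and the double bond now lies between C4 and C8. The bond C5-O6 forms and the bond C8-Se2 breaks. Meanwhile C4-C8 rises to a double bond, C5-C4 drops to a single bond and Se2-O6 drops to a single bond. At the transition state the reacting atoms Se2, O6, C5, C4 and C8 form a ring of five atoms.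

As drawn, from left to right, this step is a [2,3]-sigmatropic rearrangement of an allylic sulfoxide or selenoxide (the Mislow-Evans type).

Now the forecaster's reasoning. The forecaster reasoned that selenium forms long, weak bonds to carbon. It reasoned that a polarized selenium-oxygen bond would make the oxygen nucleophilic and leave the carbon-selenium bond primed to cleave. The forecaster expected the cyclopropyl group on C4 to ease the step a little. The forecaster concluded that the step should be easy. The forecaster pictured a forming carbon-oxygen bond that should still be long at the transition state. It expected the breaking carbon-selenium bond to be clearly stretched beyond its normal length. It reasoned that both bonds would be partly advanced with neither dominating, and it concluded that the transition state would sit in the middle of the path.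

Now let us open the calculation, one question at a time. What sort of point is the structure at the top of the path? The optimised structure has a single imaginary frequency of 273i cm-1.

Take the breaking bond next. The path opens with a C8-Se2 distance of 2.02 Å at the reactant end of the path. The transition state then has a C8-Se2 distance of 2.52 Å at the transition state. The forecast of 2.40 Å for C8-Se2 proved 0.12 Å too short, which counts as a hit.

Turn to the forming bond, where the calculation shows a C5-O6 distance of 2.14 Å. The forecast of 2.05 Å for C5-O6 proved 0.09 Å too short, which counts as a hit. The path closes with a C5-O6 distance of 1.42 Å at the product end of the path.

Lengths are one yardstick, and bond orders are another. A word on what the terms mean: the charges are IAO charges and the bond orders are of Wiberg's kind, in the IAO basis, at B3LYP-D3(BJ)/def2-SVP. The saddle point of the path has a C5-O6 bond order of 0.32 at the transition state and a C8-Se2 bond order of 0.40. Further round the ring stand a C4-C8 bond order of 1.38, a C5-C4 bond order of 1.48 and an Se2-O6 bond order of 1.18.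

Now put those orders against the two ends of the path. C5-O6 has made 31% of its change in bond order, and C8-Se2 has made 50% of its change in bond order. The two forming and breaking bonds have made 41% of their change in bond order on average, with a synchronicity of 0.77 at the transition state. At the transition state, C8-Se2 is further along than C5-O6. The motion across the saddle has its own measure: of the stretching of the two forming and breaking bonds in the imaginary mode, C5-O6 makes up 75%. Along the path the bonds change in one stage. The blind forecast that the transition state would be central holds: the transition state is central.

That leaves your question about height, and for it we need the convention of the energies: the level is ωB97M-V/def2-TZVP//B3LYP-D3(BJ)/def2-SVP in the gas phase, the energies are given in electronic energy with zero-point energy and a barrier is counted from the reactant at its lowest located minimum, unless something else is named. The step as a whole comes with a reaction energy of -12.1 kcal/mol at ωB97M-V/def2-TZVP//B3LYP-D3(BJ)/def2-SVP in the gas phase, in electronic energy with zero-point energy, between the reactant and the product, each at its lowest located minimum. The climb to the transition state comes out as a barrier of 19.5 kcal/mol at ωB97M-V/def2-TZVP//B3LYP-D3(BJ)/def2-SVP in the gas phase, in electronic energy with zero-point energy, above the reactant at its lowest located minimum. The blind forecast of 14.0 kcal/mol for the barrier in electronic energy with zero-point energy above the reactant at its lowest located minimum at ωB97M-V/def2-TZVP//B3LYP-D3(BJ)/def2-SVP in the gas phase proved 5.5 kcal/mol too low.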